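`N#Cc1cccc([C:2]2=[CH:5][CH2:9][S:8](=O)(=O)[CH2:6][CH:4]=[CH:3]2)c1>>N#Cc1cccc(/[C:2]([CH:5]=[CH2:9])=[CH:3]/[CH:4]=[CH2:6])c1.O=[S:8]=O`

`CCOC(=O)[C:2]1=[CH:5][CH2:9][S:8](=O)(=O)[CH2:6][CH:4]=[CH:3]1>>CCOC(=O)/[C:2]([CH:5]=[CH2:9])=[CH:3]/[CH:4]=[CH2:6].O=[S:8]=O`

The two reactions shown share their class: either one, taken from left to right as drawn, is a cheletropic loss of sulfur dioxide from a 2,7-dihydrothiepine 1,1-dioxide to a hexa-1,3,5-triene whose middle double bond is cis along the chain.

Same skeleton in the 3-cyanophenyl member and the ethoxycarbonyl member: the left-hand side is one molecule, built on a seven-membered ring with one sulfur in it and two oxygens on that sulfur. In ring order the atoms are S8, C9, C5, C2, C3, C4 and C6, and C6 closes back onto S8. The left-hand side has its ring double bonds at C5-C2 and C3-C4. The right-hand side of each member is two molecules: sulfur dioxide, made of S8 and its two oxygens, and an open-chain triene with C9, C5, C2, C3, C4 and C6 in a row.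

The bond changes are the same for both members. C9-S8 breaks and C6-S8 breaks. Each of C9-C5, C2-C3 and C4-C6 rises to a double bond, and each of C5-C2 and C3-C4 drops to a single bond.

The one group that differs stands on C2. In the 3-cyanophenyl member, C2 carries a phenyl ring with a cyano group meta to the point of attachment. In the ethoxycarbonyl member, C2 carries an ester group, joined through its carbonyl carbon, with the ethyl on the single-bonded oxygen. Either group sits directly on an atom whose bonds change: C2 is one end of both C5-C2 and C2-C3. On the left, S8 lies three bonds from C2 through C5 and C9, and four bonds through C3, C4 and C6. On the right, the group stands on C2 as an inner carbon of the triene, at one end of its middle double bond, and S8 belongs to the separate sulfur dioxide.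

Both reaction energies are defined alike: the difference between the separate, relaxed molecules of the two sides, with the left-hand side subtracted; the reaction energies compared are electronic ones, for the gas phase; at neither level is a structure relaxed again: reactants and products stand as optimised at B3LYP-D3(BJ)/def2-SVP; lower means further towards the negative; at 1.0 kcal/mol or less apart, two reaction energies are too close to call.

Taken at M06-2X/def2-TZVP, the reaction energy is 21.0 kcal/mol in the 3-cyanophenyl member's case and 22.1 kcal/mol in the ethoxycarbonyl member's: a difference of 1.1 kcal/mol, and the 3-cyanophenyl member lies lower.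

At ωB97M-V/def2-TZVP the 3-cyanophenyl member shows a reaction energy of 21.0 kcal/mol, the ethoxycarbonyl member one of 22.3 kcal/mol: a difference of 1.3 kcal/mol, and the 3-cyanophenyl member lies lower.

The ethoxycarbonyl member's reaction energy less the 3-cyanophenyl member's equals the energy of an exchange on paper, in which the ethoxycarbonyl member's reaction runs forwards and the 3-cyanophenyl member's backwards.

The 3-cyanophenyl member's reaction energy shifts by 0.0 kcal/mol between M06-2X/def2-TZVP and ωB97M-V/def2-TZVP; the ethoxycarbonyl member's shifts by +0.2 kcal/mol; that takes the difference from +1.1 kcal/mol to +1.3 kcal/mol: a change of 0.2 kcal/mol.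

For this class the count runs over 128 pairs, which draw on 92 reactions: a pair's difference changes by a median of 0.2 kcal/mol, against 0.1 kcal/mol for a reaction energy alone, both as sizes; in eight pairs out of ten the change is 0.4 kcal/mol or less; for the 71 pairs that can be ranked at M06-2X/def2-TZVP, the ranking at ωB97M-V/def2-TZVP is the same in 67, reversed in none and too close to call in 4; that count includes this pair.

On a further pair from this class, carry the difference at M06-2X/def2-TZVP over unchanged; eight times out of ten the difference at ωB97M-V/def2-TZVP lies within 0.4 kcal/mol of that; the lower member stays the lower in 67 of 71 pairs that can be ranked; here the difference is no steadier than a single reaction energy, whose median shift is 0.1 kcal/mol against 0.2 kcal/mol; the accuracy of either level is not what these counts test.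

This pair's own difference changes by 0.2 kcal/mol between the two settings, within the rule's 0.4 kcal/mol; at M06-2X/def2-TZVP as at ωB97M-V/def2-TZVP, the lower reaction energy belongs to the 3-cyanophenyl member.

How often such an estimate holds was counted on some computed cases of the class; for further cases it may hold less often.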